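`COc1[c:5]c(ccc1S(Nc1cc(-c2c3c(cccc3)ccc2O)c(O)cc1)(=O)=O)OC[CH:2]=[CH2:1]`

The radical carbon C5 sits in a benzene ring, between the carbon that bears the methoxy group and the carbon that bears the allyl ether oxygen: `COc1[c:5]c(ccc1S(Nc1cc(-c2c3c(cccc3)ccc2O)c(O)cc1)(=O)=O)OC[CH:2]=[CH2:1]>>N(c1ccc(c(c1)-c1c(O)ccc2ccccc21)O)S(=O)(c1ccc2[c:5]([C@H:2](CO2)[CH2:1])c1OC)=O`. In the allyl group, C2 is the inner alkene carbon, joined to the methylene on that oxygen, and C1 is the terminal methylene.

Which bonds change? C2-C5 forms and C1-C2 falls to a single bond. In the product, C1 carries the radical and a new ring holds the oxygen.

As drawn, the step is an attack of an aryl radical on an allyl group that makes a five-membered ring.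

What should the climb cost? The forecaster judged the aryl radical very reactive. It reasoned that a strong carbon-carbon sigma bond would form at the expense of an alkene pi bond. The transition state should therefore be early, and the forming bond should be long there. The forecaster expected the barrier to reflect mainly the cost of bringing the tether into the ring-closing geometry. The forecaster pictured the allyl group rotating out of the ring plane, at a slight cost in oxygen conjugation.

How do the bond lengths compare? The transition state shows C2-C5 of length 2.28 Å at the saddle and a C1-C2 distance of 1.35 Å at the transition state. The guess of 2.32 Å for C2-C5 turned out 0.04 Å too long. The alkene of the reactant has a C1-C2 length of 1.32 Å at the path's reactant end. The closed ring of the product has C2-C5 measuring 1.52 Å at the end of the path and a C1-C2 distance of 1.48 Å at the path's end.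

How high is the barrier? The zero is the starting minimum, with gas-phase electronic energy. The source of both energies and geometries is a neural network potential named OrbMol v2. The calculation returns a 2.2 kcal/mol barrier. The blind guess of 5.0 kcal/mol for the barrier ended up 2.8 kcal/mol too high. One initial conformer stands behind the barrier.

Where does the step finish? Closing the ring carries a reaction energy that comes to -33.2 kcal/mol from the first minimum to the last. The potential was fitted to ωB97M-V in def2-TZVPD.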